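`C/[N:8]=[N+:6](\C)[N-:2]C(=O)C(F)(F)F.C1CC1[CH:1]=[CH2:5]>>C[N:8]1[N:6](C)[N:2](C(=O)C(F)(F)F)[CH2:5][C@@H:1]1C1CC1`

`C/[N:8]=[N+:6](\C)[N-:2]C(=O)C(F)(F)F.C[CH:1]=[CH2:5]>>C[N:8]1[N:6](C)[N:2](C(=O)C(F)(F)F)[CH2:5][C@@H:1]1C`

Read from left to right, both reactions drawn here are of one class: each is a 1,3-dipolar cycloaddition of an azimine to an alkene.

Common to both reactions is the azimine, a chain of three nitrogens: N8, N6 and N2. N8 carries a methyl group and is drawn double-bonded to N6, which carries its own methyl group and a formal positive charge. N2, at the other end of the chain, carries the formal negative charge and a trifluoroacetyl group. Also common is the alkene double bond between C1 and C5, in which C5 is an unsubstituted methylene end and C1 bears one hydrogen and one further group. In both reactions two bonds form, N8-C1 and N2-C5. The drawing shows no bond breaking: C1-C5 drops to a single bond, and N8-N6 drops to a single bond.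

The one change between the reactions lies in the group on C1. In the cyclopropyl member the alkene is vinylcyclopropane and C1 bears a cyclopropyl group, whose three-membered ring stays intact in the product. In the methyl member the alkene is propene and C1 bears a methyl group. The varied group sits directly on a reacting atom, the carbon that acquires the new bond to N8. Each product is a neutral saturated five-membered ring of N8, N6, N2, C5 and C1, with a methyl group on each of N8 and N6, the trifluoroacetyl group on N2, a methylene at C5, and the varied group on C1, which is drawn as a stereocentre.

A barrier means, for both members, the height above the separated molecules; which barrier is the lower is said only for gaps over 1.0 kcal/mol; every barrier below is computed at B3LYP-D3(BJ)/def2-SVP in the gas phase; one set of geometries, from B3LYP-D3(BJ)/def2-SVP, serves both kinds of energy, and the harmonic frequencies come from there too; the free energies are for 298.15 K, each molecule taken as an ideal gas at 1 atm; at the saddle point the two molecules move as one: of two molecules' translation and rotation only one molecule's is left, and the free energy counts that loss where the electronic energy does not.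

The barriers in electronic energy are 2.4 kcal/mol for the cyclopropyl member and 3.8 kcal/mol for the methyl member, a gap of 1.4 kcal/mol with the cyclopropyl member as the lower.

For the cyclopropyl member the barrier in free energy is 18.5 kcal/mol, for the methyl member it is 19.1 kcal/mol: the two lie 0.6 kcal/mol apart, too close to call.

With the change of the kind of energy the cyclopropyl member's barrier moves by +16.1 kcal/mol and the methyl member's by +15.3 kcal/mol: the gap (the methyl member's barrier less the cyclopropyl member's) goes from +1.4 kcal/mol to +0.6 kcal/mol and so moves by 0.8 kcal/mol.

Taking the counted pairs of the class together, 189 pairs of 162 reactions, the same change of the kind of energy moves a barrier by 15.6 kcal/mol in the median and a pair's gap by 0.5 kcal/mol, sizes without sign; eight of ten gaps move by 1.0 kcal/mol or less; where the gap is called in electronic energy, in 117 pairs, the order holds in free energy in 98, turns in none and is too close to call in 19; this pair is one of those counted.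

When a further pair of the class is taken up, the gap in electronic energy carries over to free energy as it is, within 1.0 kcal/mol in eight cases of ten; against a gap's 0.5 kcal/mol, a barrier's own median move is 15.6 kcal/mol: twice as much or more; these numbers leave aside how near the harmonic treatment comes to the truth.

The gap of this pair moves by 0.8 kcal/mol, which lies within the 1.0 kcal/mol of eight in ten; and the order that is called in electronic energy cannot be called in free energy.

How often such an estimate holds was counted on some computed cases of the class; for further cases it may hold less often.

Outside that comparison, on the same geometries, the more reliable ωB97M-V/def2-TZVP gives electronic barriers of 10.1 kcal/mol for the cyclopropyl member and 10.8 kcal/mol for the methyl member.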